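Two bonds have to break in `COc1ccccc1[C@:6]1(C)[CH2:5][C:1](=O)[O:2]1>>COc1ccccc1[C:6](C)=[CH2:5].O=[C:1]=[O:2]`: C5-C1 and C6-O2. As drawn, from left to right, this step is a loss of carbon dioxide from a beta-lactone ([2+2] cycloreversion to an alkene).

No pair of atoms that stands apart on the left is joined on the right. The left side is a single molecule, `COc1ccccc1[C@:6]1(C)[CH2:5][C:1](=O)[O:2]1`, whose beta-lactone ring has four members: three carbons and one oxygen. C6 is the ring carbon that carries a methyl group and an aryl ring, and that aryl ring has a methoxy group ortho to the point of attachment. C6 is drawn with a defined configuration. C5 is a methylene carbon lying between C6 and C1. C1 is the carbonyl carbon, and it is also bonded to the ring oxygen O2, which is bonded to C6.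

The right side holds two molecules. One is the alkene `[CH2:5]=[C:6](C)c1ccccc1OC`, built on C5 and C6: C5-C6 rises to a double bond, C5 is a terminal methylene, and C6 bears the methyl group and the aryl ring. C6 is now an alkene carbon and is no stereocentre. The other molecule is carbon dioxide, `O=[C:1]=[O:2]`, in which O2-C1 rises to a double bond.

Each reaction energy is taken between the separate, relaxed molecules of the two sides; the comparison is of electronic energies in the gas phase; one set of geometries, optimised at B3LYP-D3(BJ)/def2-SVP, serves both levels. This step's reaction energy is -6.2 kcal/mol at M06-2X/def2-TZVP and -4.4 kcal/mol at ωB97M-V/def2-TZVP: the reaction energy shifts by +1.8 kcal/mol. Within the class, over 172 counted steps, the shift has its median at +1.9 kcal/mol; +1.2 kcal/mol to +2.3 kcal/mol holds eight of ten; this step, one of those counted, lies inside that span. With a further step of this class in hand, its reaction energy at M06-2X/def2-TZVP plus 1.9 kcal/mol stands for the one at ωB97M-V/def2-TZVP; the margin is 0.7 kcal/mol (how far the span above reaches from its median); what the margin covers is the shift's spread among the counted steps, not the error of either level. This step by the rule: -6.2 kcal/mol plus 1.9 kcal/mol comes to -4.3 kcal/mol, where ωB97M-V/def2-TZVP gives -4.4 kcal/mol; the difference, 0.1 kcal/mol, is inside the margin.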